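Let us put the step on the board and take our time with it: `O=[C:8]=[C:5](F)F.Cl[C:6]#[CH:3]>>O=[C:8]1[C:5](F)(F)[C:6](Cl)=[CH:3]1`. The forecaster's first thought was that the nucleophilic alkyne carbon would attack the central ketene carbon. It reasoned that the other new bond would lag far behind. As drawn, from left to right, this step is a [2+2] cycloaddition of a ketene with an alkyne to a cyclobutenone. Partner A is `O=[C:8]=[C:5](F)F`, which bears C5 and C8, and partner B is `[CH:3]#[C:6]Cl`, which bears C3 and C6.

We read the structures atom by atom before we go on. C8 is the central ketene carbon and bears the oxygen. C5 bears both fluorines. C6 bears the chlorine, and C3 bears the one hydrogen. Bonds C8-C3 and C5-C6 form, and C5-C8 drops to a single bond. C3-C6 is drawn triple on the left and double on the right. The product contains a four-membered ring.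

Now we follow the forecaster further, still with nothing but these drawings in hand. The forecaster reasoned that the two fluorines on C5 would make C8 strongly electrophilic. It also reasoned that they would make C5 a poor site for early bonding. The forecaster thought that chlorine on C6 would polarize the alkyne and leave more electron density on C3. The attacking end should then be C3. The forecaster expected C8-C3 to be largely made at the transition state. It expected C5-C6 to be long there, with that pair of carbons only beginning to approach. For the height of the barrier, the forecaster judged alkynes to be poorer partners than alkenes in this kind of addition. It argued that their in-plane pi system would be less polarizable. It reasoned that the fluorinated ketene would lower the barrier somewhat. Finally, the forecaster concluded that one bond largely made, the other scarcely made and a ketene bent toward its product geometry would add up to a central transition state.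

Now we turn to the calculation and take one thing at a time, beginning with geometry. We start with the bond to the central ketene carbon. The optimised structure has C8-C3 at 1.96 Å at the transition state. The forecast of 1.90 Å for C8-C3 came out 0.06 Å too short, which counts as a hit. Next we look across to the fluorinated carbon, where the saddle point has C5-C6 at 2.90 Å. Regarding this second distance, the forecast of 2.50 Å for C5-C6 came out 0.40 Å too short. For scale, we go to the far end of the path and write down the finished ring, with C5-C6 at 1.52 Å at the product end of the path and C8-C3 at 1.49 Å.

Distances are one way of looking at this, and the electrons are another. Bond orders are Wiberg bond orders in the IAO basis and charges are IAO charges, at B3LYP-D3(BJ)/def2-SVP. With that on the board, we ask how far each bond has come. The two new bonds show a C8-C3 bond order of 0.36 at the transition state and a C5-C6 bond order of 0.08. The two old bonds show a C5-C8 bond order of 1.48 and a C3-C6 bond order of 2.43. C8-C3 stands at 35% of its change in bond order, and C5-C6 stands at 8% of its change in bond order. By this measure, C8-C3 is less far along than the largely made bond that the forecaster expected. The two forming bonds have made 21% of their change in bond order on average. The blind forecast that the transition state would be central does not hold: this is an early transition state. As for the whole path, the path runs in two stages through a single transition state, with no minimum between them. The saddle point has a single imaginary frequency of 377i cm-1. Of the stretching of the two forming bonds in the imaginary mode, C8-C3 makes up 96%.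

What remains is the energy, and we fix the convention for it here: barriers are counted from the complex of the two partners; unless something else is named they are given in electronic energy, in the gas phase, at ωB97M-V/def2-TZVP//B3LYP-D3(BJ)/def2-SVP. We begin with the frontier orbitals of the two partners. Partner B has the HOMO of partner B at -7.5 eV at B3LYP-D3(BJ)/def2-SVP, and partner A has the LUMO of partner A at -2.8 eV at B3LYP-D3(BJ)/def2-SVP. Setting the two pairings side by side, we see that the gap from the HOMO of partner B to the LUMO of partner A at B3LYP-D3(BJ)/def2-SVP, 4.8 eV, is smaller than the gap from the HOMO of partner A to the LUMO of partner B at B3LYP-D3(BJ)/def2-SVP, 7.5 eV. At the saddle point, partner B has given up 0.19 e of charge at the transition state, and partner A has taken up 0.19 e of charge at the transition state.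

Then we write the whole step as one number, and the calculation gives a reaction energy in electronic energy between the minima at the two ends of the path at ωB97M-V/def2-TZVP//B3LYP-D3(BJ)/def2-SVP in the gas phase that comes to -75.7 kcal/mol. Now we take the cost of reaching the saddle point apart, partner by partner. The electronic distortion energy of partner B at B3LYP-D3(BJ)/def2-SVP in the gas phase, 3.8 kcal/mol, is smaller than that of partner A, 13.0 kcal/mol. The attraction between the partners comes in as the third term of the balance. The 13.0 kcal/mol of electronic energy to distort partner A, the 3.8 kcal/mol of electronic energy to distort partner B and the electronic interaction energy of -11.5 kcal/mol between them add up to the barrier of 5.3 kcal/mol in electronic energy above the separated molecules at B3LYP-D3(BJ)/def2-SVP in the gas phase. Last on the board stands a barrier in electronic energy above the complex of the two partners at ωB97M-V/def2-TZVP//B3LYP-D3(BJ)/def2-SVP in the gas phase that comes to 13.2 kcal/mol. The blind forecast of 27.0 kcal/mol for the barrier in electronic energy above the complex of the two partners at ωB97M-V/def2-TZVP//B3LYP-D3(BJ)/def2-SVP in the gas phase came out 13.8 kcal/mol too high.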